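The bonds to be made and broken run between the named atoms of `O=[C:5]([OH:7])[C:4](O)(O)C[CH:2]=[O:8]>>O[C:4]1(O)C[CH:2]1[OH:8].O=[C:5]=[O:7]`. A carbon-carbon bond forms, a hydrogen-oxygen bond forms, a carbon-carbon bond breaks, a hydrogen-oxygen bond breaks, a carbon-oxygen single bond becomes a double bond and a carbon-oxygen double bond becomes a single bond: this pattern the step shares with the other members of its class, steps that start from one molecule, all from two public data sets, all recomputed at one level. Of a structure only the changing bonds, and which of them have an atom in common, decide on membership; 10 non-hydrogen atoms is the largest member's size.

The starting molecule, `O=[C:5]([OH:7])[C:4](O)(O)C[CH:2]=[O:8]`, is a chain of four carbons with a reactive group at each end. At one end stands a carboxylic acid group: C5 bears a carbonyl oxygen and the hydroxyl group of O7 and H7. C5 is joined to C4, which bears two hydroxyl groups. A methylene carbon links C4 to C2, the aldehyde carbon, which bears one hydrogen and a double bond to O8.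

Two bonds form, C4-C2 and O8-H7. Two bonds break, C4-C5 and O7-H7. C5-O7 rises to a double bond, and C2-O8 drops to a single bond. At the transition state the reacting atoms form a ring of six atoms.

Two molecules come out of the step. What is new in `O[C:4]1(O)C[CH:2]1[OH:8]` is a three-membered ring of C2, C4 and the methylene carbon; in it, C2 bears one hydrogen and the hydroxyl group of O8 and the former H7, and C4 bears two hydroxyl groups. The other product is carbon dioxide, `O=[C:5]=[O:7]`, made up of C5, O7 and the former carbonyl oxygen.

In this class one molecule passes through the saddle point; level, geometries and harmonic frequencies: B3LYP-D3(BJ)/def2-SVP, gas phase; both barriers count from the minimum at the reactant end of the path. Zero-point energy is what a molecule's vibrations keep at absolute zero; a barrier takes in its change from starting point to saddle point. A correction of -3.1 kcal/mol leads from this step's barrier of 52.5 kcal/mol in electronic energy to 49.4 kcal/mol with zero-point energy. 162 steps counted for the class: a median correction of -3.3 kcal/mol, four in five between -4.6 kcal/mol and -2.2 kcal/mol; this step's correction lies inside that range. On a further step of the class take 3.3 kcal/mol off the electronic barrier and keep a margin of 1.3 kcal/mol: that held in at least four of five counted steps. Checked on this step itself: 49.2 kcal/mol from the rule, 49.4 kcal/mol from the calculation, a distance of 0.2 kcal/mol, inside the margin.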